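How far apart do two kinds of calculation put the barrier of this step, and what do I allow for on a next step of its kind?

Good question, and the answer starts with the groups that sit at the reacting atoms, as drawn: `C[C:7](C)([NH:6][CH:8]=[C:1]=[NH:3])[CH3:9]>>[H]/[N:3]=[C:1](\[CH:8]=[NH+:6]/[C-:7](C)C)[CH3:9]`. The bonds that change in this step: a carbon-carbon bond forms, a carbon-carbon bond breaks, a carbon-nitrogen single bond becomes a double bond and a carbon-carbon double bond becomes a single bond; the members of its class, steps that start from one molecule, drawn from a public data set and recomputed here, share this pattern. In the steps of one class the same bonds change and the same ones share an atom; the members have at most 9 non-hydrogen atoms.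

The reactant is one open chain with a tert-butyl group at one end. C7 is the central carbon of that group, so it carries no hydrogen, and C9 is one of its three methyl carbons. The group stands on N6, which carries one hydrogen and is joined to C8. C8 bears one hydrogen and is doubly bonded to C1. C1 is doubly bonded in turn to N3, which ends the chain with one hydrogen. C1 bears neither hydrogen nor a carbon group of its own. C7 and C1 are linked through N6 and C8. In the step, C7-C9 breaks and C9-C1 forms, which hands the methyl group C9 from C7 to C1. C8-C1 drops to a single bond. The product has a methyl group on C1; N6 bears a positive formal charge, and C7 a negative one beside its two methyl groups.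

Counted from the minimum at the reactant end of the path: electronic energies, gas phase, geometries from B3LYP-D3(BJ)/def2-SVP throughout. 58.5 kcal/mol at B3LYP-D3(BJ)/def2-SVP, 63.1 kcal/mol at ωB97M-V/def2-TZVP: this step's barrier moves by +4.6 kcal/mol between the two. Over 38 steps of the class, computed alike, that change has a median of +5.1 kcal/mol; its middle eight tenths run from +2.8 kcal/mol to +7.4 kcal/mol: this step lies inside that span. Take the barrier at B3LYP-D3(BJ)/def2-SVP of a next step computed alike and add the median of its class; the barrier at ωB97M-V/def2-TZVP should lie within 2.3 kcal/mol of that: of the steps counted, eight of ten or more bear that out. Taken as it is, this step's barrier at B3LYP-D3(BJ)/def2-SVP misses the one at ωB97M-V/def2-TZVP by 4.6 kcal/mol; the class's median added gives a sum of 63.6 kcal/mol, 0.5 kcal/mol away: within the allowance. This step belongs to the 38 steps counted.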